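`C[C:2]([O:5][C@@H:9](c1ccco1)[CH:4]=[CH2:7])=[CH2:8]>>C[C:2](=[O:5])[CH2:8][CH2:7]/[CH:4]=[CH:9]\c1ccco1`

`C[C:2]([O:5][C@@H:9](C1CC1)[CH:4]=[CH2:7])=[CH2:8]>>C[C:2](=[O:5])[CH2:8][CH2:7]/[CH:4]=[CH:9]\C1CC1`

One class holds both reactions shown: taken from left to right as drawn, either one is a Claisen-type [3,3]-sigmatropic rearrangement of an allyl vinyl or allyl aryl ether, sulfide or amine.

Same frame in the 2-furyl member and the cyclopropyl member: each left-hand side is an ether in which O5 links C2 to C9. C2 carries a methyl group and is double-bonded to C8; C9 is bonded to C4, and C4 is double-bonded to C7. Each right-hand side is an open-chain ketone: O5 is the carbonyl oxygen on C2, and the chain runs from C2 through C8, C7 and C4 to C9. The bond changes are identical for the two members. C8-C7 forms, and O5-C9 breaks. C2-O5 rises to a double bond and C9-C4 rises to a double bond, while C8-C2 drops to a single bond and C4-C7 drops to a single bond. The changed group is the one on C9: a furan ring in the 2-furyl member, a cyclopropane ring in the cyclopropyl member, joined through a ring carbon in each. On the left it sits directly on C9, an atom whose bonds change. On the right it is on C9 again, now an alkene carbon, cis to C7 across the C9-C4 double bond.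

Which member has the lower, that is the more negative, reaction energy is said only for differences above 1.0 kcal/mol; right-hand side less left-hand side, taken between the reactant and the product, each at its lowest located minimum: that is either member's reaction energy; the reaction energies compared are electronic ones, for the gas phase; reactants and products keep the structures optimised at B3LYP-D3(BJ)/def2-SVP, at whichever level their energy is computed.

At M06-2X/def2-TZVP the reaction energy of the 2-furyl member is -23.2 kcal/mol and that of the cyclopropyl member -18.7 kcal/mol; the two differ by 4.5 kcal/mol, with the 2-furyl member the lower.

The reaction energies at ωB97M-V/def2-TZVP are -24.1 kcal/mol (the 2-furyl member) and -20.3 kcal/mol (the cyclopropyl member): a difference of 3.8 kcal/mol, and the 2-furyl member lies lower.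

Subtracting the 2-furyl member's reaction energy from the cyclopropyl member's gives the energy of a formal exchange: the cyclopropyl member's reaction forwards, the 2-furyl member's backwards.

As the level changes, the 2-furyl member's reaction energy shifts by -0.9 kcal/mol, the cyclopropyl member's by -1.6 kcal/mol: the difference goes from +4.5 kcal/mol to +3.8 kcal/mol, a change of 0.7 kcal/mol.

For this class the count runs over 1,459 pairs, which draw on 1,490 reactions: this change of level shifts a reaction energy by 2.6 kcal/mol and the difference within a pair by 0.3 kcal/mol, median sizes; in eight pairs out of ten the difference changes by at most 0.5 kcal/mol; ranking is possible at M06-2X/def2-TZVP for 1,037 pairs: at ωB97M-V/def2-TZVP the ranking comes out the same in 982, opposite in none, too close to call in 55; this pair was itself counted.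

Given a further pair from this class, take the difference as it stands at M06-2X/def2-TZVP and use that value at ωB97M-V/def2-TZVP: eight pairs out of ten stay within 0.5 kcal/mol; of the 1,037 ranked pairs the ranking survives in 982; one reaction energy alone shifts by 2.6 kcal/mol in the median, at least double the 0.3 kcal/mol of a difference; what is measured is the change of level, not the error of either level.

For this pair the rule is off by 0.7 kcal/mol, a miss outside the 0.5 kcal/mol that covers eight pairs in ten; the 2-furyl member stays the lower member, at M06-2X/def2-TZVP and at ωB97M-V/def2-TZVP.

How often such an estimate holds was counted on some computed cases of the class; for further cases it may hold less often.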